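`[H]/N=[C:4]1\[N:2]2/[C:7](=C(\C)N)[CH:8]12`

The reacting atoms C4, N2, C7 and C8 form a ring of four atoms at the saddle point of this step: `[H]/N=[C:4]1\[N:2]2/[C:7](=C(\C)N)[CH:8]12>>CC(N)=[C:7]=[CH:8][N:2]=[C:4]=N`.

Sorted by what happens to the bonds, this step stands with steps that start from one molecule, from two public data sets, recomputed at one level, in which likewise a carbon-carbon bond breaks, a carbon-nitrogen bond breaks, a carbon-carbon single bond becomes a double bond and a carbon-nitrogen single bond becomes a double bond. Of a structure only the changing bonds, and which of them have an atom in common, decide on membership; 9 non-hydrogen atoms is the largest member's size.

The reactant is a bicyclic molecule of two three-membered rings, one made of N2, C4 and C8, the other of N2, C7 and C8, and the two rings share the bond between N2 and C8. N2 is a bridgehead nitrogen with three ring bonds and no other substituent. C8, the other bridgehead, carries one hydrogen. C4 bears an exocyclic double bond to a nitrogen with one hydrogen. C7 bears an exocyclic double bond to a carbon that carries a methyl group and an amino group. Both rings open in this step: C8-C4 breaks in one and N2-C7 breaks in the other. C8-C7 rises to a double bond, and N2-C4 rises to a double bond. The product is an open chain with no ring. C7 is now the central carbon of an allene, with double bonds to C8 and to the carbon with the methyl and amino groups. C4 is now the central carbon of a carbodiimide, with double bonds to N2 and to the nitrogen with its hydrogen. C8 bears its hydrogen and a single bond to N2, which joins the two units.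

B3LYP-D3(BJ)/def2-SVP for energies, geometries and harmonic frequencies alike, an ideal gas at 298.15 K and 1 atm; in this class one molecule passes through the saddle point, and barriers count from the minimum at the reactant end of the path. To the electronic barrier are added the changes in zero-point energy and thermal enthalpy and the entropy term, which is minus the temperature times the change in entropy. A correction of -2.0 kcal/mol leads from this step's barrier of 27.7 kcal/mol in electronic energy to 25.7 kcal/mol in free energy. -0.4 kcal/mol is the entropy term by itself: translation and nearly all rotation of the single molecule carry through to the saddle point unchanged. Among 77 steps of this class the correction runs from -4.7 kcal/mol to -2.2 kcal/mol in four cases of five, with -3.5 kcal/mol as its median; the step told here lies over that range. A margin of 1.3 kcal/mol around the electronic barrier less 3.5 kcal/mol took in at least four in five of these steps: keep it for a further step. Here: 24.2 kcal/mol with the median correction, 25.7 kcal/mol by the calculation: 1.5 kcal/mol apart, outside the margin.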